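Student: How high is the barrier of this step, and which of the quoted numbers is the barrier?

Tutor: Look first at the drawing: `CO[C:8]([O:7][C@@H:9](c1cccc([N+](=O)[O-])c1)[CH:1]=[CH2:2])=[CH2:6]>>CO[C:8](=[O:7])[CH2:6][CH2:2]/[CH:1]=[CH:9]\c1cccc([N+](=O)[O-])c1`. C8 carries a methoxy group, a double bond to the methylene end C6, and O7. O7 links C8 to C9, and C9 bears a meta-nitrophenyl ring and the vinyl group made of C1 and C2. The atoms C6, C8, O7, C9, C1 and C2 run as one chain.

C6-C2 forms and O7-C9 breaks. C8-O7 rises to a double bond, and so does C9-C1. C6-C8 and C1-C2 each drop to a single bond. The step drawn here, read from left to right, is a Claisen-type [3,3]-sigmatropic rearrangement of an allyl vinyl or allyl aryl ether, sulfide or amine. At the transition state the reacting atoms form a ring of six, boat in shape.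

The forecaster thought a boat path should cost more than a chair. The forecaster reasoned that the aryl ring on C9 should weaken O7-C9. The forecaster expected the methoxy group on C8 to speed the step. The forecaster reasoned that a strong ester carbonyl and an alkene conjugated with the ring should make the step strongly exothermic. It thought the cis geometry of the new alkene should temper that slightly.

Now for the energies. Here the level is ωB97M-V/def2-TZVP//B3LYP-D3(BJ)/def2-SVP in the gas phase, energies are told in electronic energy and a barrier is measured from the reactant at its lowest located minimum, save where something else is named. The calculation gives a barrier that comes to 27.4 kcal/mol in electronic energy above the reactant at its lowest located minimum at ωB97M-V/def2-TZVP//B3LYP-D3(BJ)/def2-SVP in the gas phase. As for the height of this climb, the blind forecast of 25.0 kcal/mol for the barrier in electronic energy above the reactant at its lowest located minimum at ωB97M-V/def2-TZVP//B3LYP-D3(BJ)/def2-SVP in the gas phase turned out 2.4 kcal/mol too low.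

The next kind of energy brings in the zero-point term, with a barrier that comes to 26.1 kcal/mol in electronic energy with zero-point energy above the reactant at its lowest located minimum at ωB97M-V/def2-TZVP//B3LYP-D3(BJ)/def2-SVP in the gas phase. The enthalpy of activation is the heat content of the transition state minus that of the reactant, with vibrational and thermal motion counted in. Its value is a barrier that comes to 25.8 kcal/mol in enthalpy above the reactant at its lowest located minimum at ωB97M-V/def2-TZVP//B3LYP-D3(BJ)/def2-SVP in the gas phase. Free energy offers a barrier that comes to 26.8 kcal/mol in free energy (harmonic, 1 atm) above the reactant at its lowest located minimum at ωB97M-V/def2-TZVP//B3LYP-D3(BJ)/def2-SVP in the gas phase. Going from electronic energy to free energy (harmonic, 1 atm) at B3LYP-D3(BJ)/def2-SVP in the gas phase moves the barrier, counted from the reactant at its lowest located minimum, by 0.6 kcal/mol: the two values count as about the same. A separate treatment of the low modes gives a barrier that comes to 26.4 kcal/mol in free energy (low modes after Grimme, 1 atm) above the reactant at its lowest located minimum at ωB97M-V/def2-TZVP//B3LYP-D3(BJ)/def2-SVP in the gas phase. The other standard state gives a barrier that comes to 26.8 kcal/mol in free energy (harmonic, 1 M) above the reactant at its lowest located minimum at ωB97M-V/def2-TZVP//B3LYP-D3(BJ)/def2-SVP in the gas phase in the harmonic count. With the low modes treated apart, it gives a barrier that comes to 26.4 kcal/mol in free energy (low modes after Grimme, 1 M) above the reactant at its lowest located minimum at ωB97M-V/def2-TZVP//B3LYP-D3(BJ)/def2-SVP in the gas phase.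

Where does the count begin? The path has a starting point of its own, and from there we have a barrier that comes to 21.1 kcal/mol in electronic energy above the minimum at the reactant end of the path at ωB97M-V/def2-TZVP//B3LYP-D3(BJ)/def2-SVP in the gas phase.

Now to where the step leads. The path shows a -41.1 kcal/mol reaction energy in electronic energy between the minima at the two ends of the path at ωB97M-V/def2-TZVP//B3LYP-D3(BJ)/def2-SVP in the gas phase. The geometry level shows a -41.4 kcal/mol reaction energy in electronic energy between the minima at the two ends of the path at B3LYP-D3(BJ)/def2-SVP in the gas phase. The step has a -37.2 kcal/mol reaction energy in electronic energy between the reactant and the product, each at its lowest located minimum at ωB97M-V/def2-TZVP//B3LYP-D3(BJ)/def2-SVP in the gas phase. The blind forecast of -21.0 kcal/mol for the reaction energy in electronic energy between the reactant and the product, each at its lowest located minimum at ωB97M-V/def2-TZVP//B3LYP-D3(BJ)/def2-SVP in the gas phase turned out 16.2 kcal/mol too high.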